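What has to be known before anyone trusts a forecast for `C[c:9]1[cH:2][cH:3]c(=O)o[cH:6]1.C[C:5]#[C:7]Br>>C[C:9]1=[CH:2][C@H:3]2C(=O)O[C@@H:6]1[C:7](Br)=[C:5]2C`? The forecaster's first thought went to the ring, which would have to give up its delocalization at the transition state. The alkyne was expected to be a poor partner because its linear geometry would have to bend. The forecaster judged that the bromine on C7 and the methyl group on C9 would help only a little. The forecaster concluded that these costs would weigh on the barrier and that neither substituent would offset them.

The two forming bonds called for a separate thought. The forecaster mistook C6 on the ring oxygen for the most electron-rich end of the diene, which in this ring is C3. The carbonyl next to C3 and the methyl group on C5 were expected to hold the other bond back. The forecaster inferred that C6-C7 would be clearly the shorter of the two at the transition state. The forecaster reasoned that a costly climb and a limited release of energy would place the transition state midway along the path.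

Before any number, what do the structures themselves fix? As drawn, from left to right, this step is a Diels-Alder reaction of a 2-pyrone with an alkyne. Here partner A is `C[c:9]1[cH:2][cH:3]c(=O)o[cH:6]1`, which bears C2, C3, C6 and C9, and partner B is `C[C:5]#[C:7]Br`, which bears C5 and C7. The new bonds are C3-C5 and C6-C7, and both join the ring to the two carbons of the triple bond. In the product, C2-C9 is drawn as a double bond, and C5-C7 is drawn as a double bond with bromine on C7.

The plainest question concerns geometry: how far apart are the reacting carbons at the saddle point? The optimised structure has a C3-C5 distance of 2.47 Å at the transition state. The forecast of 2.38 Å for C3-C5 was 0.09 Å too short, which counts as a hit. The same check applies on the oxygen side of the ring, where the structure has a C6-C7 distance of 2.11 Å. The forecast of 2.15 Å for C6-C7 was 0.04 Å too long, which counts as a hit. What do these distances have to reach? The path ends with a C3-C5 distance of 1.54 Å at the product end of the path and a C6-C7 distance of 1.52 Å.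

Geometry alone says nothing about the electrons, so which pairing of frontier orbitals stands closer? The gap from the HOMO of partner A to the LUMO of partner B at B3LYP-D3(BJ)/def2-SVP, 6.8 eV, is larger than the gap from the HOMO of partner B to the LUMO of partner A at B3LYP-D3(BJ)/def2-SVP, 5.1 eV. A gap is only a hint, and the sceptic's next demand is to see how much charge actually moves between the partners. By bond order is meant the Wiberg bond order in the IAO basis, by charge the IAO charge, at B3LYP-D3(BJ)/def2-SVP. In these terms, partner A has given up 0.04 e of charge at the transition state, and partner B has taken up 0.04 e of charge at the transition state.

Now the price of reaching this geometry has to be set against what the partners recover from each other. Energies are given in electronic energy at ωB97X-D/def2-SVP//B3LYP-D3(BJ)/def2-SVP in the gas phase, unless something else is named, and a barrier is counted from the separated molecules. The breakdown of the climb runs as follows in the calculation: the 18.6 kcal/mol of electronic energy to distort partner A, the 16.1 kcal/mol of electronic energy to distort partner B and the electronic interaction energy of -16.9 kcal/mol between them add up to the barrier of 17.8 kcal/mol in electronic energy above the separated molecules at B3LYP-D3(BJ)/def2-SVP in the gas phase. That sum belongs to the geometry level, and one more energy is needed for the convention of this text. Next comes a 22.6 kcal/mol barrier in electronic energy above the separated molecules at ωB97X-D/def2-SVP//B3LYP-D3(BJ)/def2-SVP in the gas phase. The blind forecast of 27.0 kcal/mol for the barrier in electronic energy above the separated molecules at ωB97X-D/def2-SVP//B3LYP-D3(BJ)/def2-SVP in the gas phase was 4.4 kcal/mol too high.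

What lies at the far end of the step? The two sides of the equation are separated by a -48.8 kcal/mol reaction energy in electronic energy between the separate, relaxed molecules of the two sides at ωB97X-D/def2-SVP//B3LYP-D3(BJ)/def2-SVP in the gas phase.

There remains the question of where the saddle point stands on the path, and distances in ångström cannot answer it alone. Bond orders can. The forming bonds have a bond order of 0.23 for C3-C5 at the transition state and a bond order of 0.38 for C6-C7. Measured against their end points, C3-C5 has covered 24% of the way to its product bond order, and C6-C7 has covered 38% of the way to its product bond order. The two forming bonds have made 31% of their change in bond order on average. Do the old bonds of the two partners tell a story of their own? The alkyne carbons show a bond order of 2.38 for C5-C7, and the ring shows a bond order of 1.40 for C2-C9 and a bond order of 1.45 for C3-C2. How evenly do the two new bonds share the work? The calculation assigns a synchronicity of 0.77 at the transition state. Is there any intermediate stop to reckon with on this path? In the calculation, along the path the bonds change in one stage. The blind forecast that the transition state would be central does not hold: the saddle point is early.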